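Start at the reactant end of the path, before any bond has begun to change: one open chain, and the step as drawn is `C/[CH:8]=[CH:3]/[CH:9]=[CH:5]/COC/[CH:7]=[CH:1]/C(F)(F)F>>C[C@@H:8]1[CH:3]=[CH:9][C@@H:5]2COC[C@H:7]2[C@@H:1]1C(F)(F)F`. As drawn, from left to right, this step is an intramolecular Diels-Alder reaction.

Note to self: read the chain atom by atom. A methyl group sits on C8. C8 is double-bonded to C3, C3 is singly bonded to C9, and C9 is double-bonded to C5: that is the diene, four carbons in a row. C5 carries the tether, which runs through a methylene group, the ether oxygen and another methylene group and ends on C7. C7 is double-bonded to C1, and this pair is the diene's partner. C1 bears the trifluoromethyl group. So the diene and its partner belong to one molecule, with three tether atoms between C5 and C7.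

Now the groups at the reacting atoms, in one go: methyl on C8, a tether methylene on C5, the other tether methylene on C7, trifluoromethyl on C1. C3 and C9, the inner carbons of the diene, carry one hydrogen each and nothing else. C8, C5, C7 and C1 each carry one hydrogen as well.

Then the bonds. C8-C1 forms, joining the methyl-bearing end of the diene to the carbon with the trifluoromethyl group. C5-C7 forms, joining the two carbons that carry the tether. Those are the two new bonds, and no bond is cut outright. C8-C3 drops to a single bond, C9-C5 drops to a single bond, C1-C7 drops to a single bond, and C3-C9 rises to a double bond.

Reading the product: the carbons C8, C3, C9, C5, C7 and C1 make a ring of six, with its one double bond between C3 and C9. C5 and C7 also belong to a ring of five atoms: C5, a methylene group, the oxygen, a methylene group, C7. The two rings share the new bond between C5 and C7. C8, C5, C7 and C1 are stereocentres in the drawn product, and the methyl and trifluoromethyl groups now stand on neighbouring ring atoms. On this path the transition state has the trans shape.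

At B3LYP-D3(BJ)/def2-SVP in the gas phase: electronic energies, counted from the minimum at the reactant end of the path; a bond's progress is the share made of its change in Wiberg bond order between the path's two ends. This step's barrier is 18.2 kcal/mol and its reaction energy -30.8 kcal/mol. The saddle point has C8-C1 at 2.42 Å (bond order 0.30) and C5-C7 at 2.10 Å (bond order 0.39). On the mean the two forming bonds have come 36% of their way at the saddle point; the 166 steps of its class computed alike show a median of 35%, eight of ten between 33% and 38%: this step lies inside that span. Of these steps the half with a reaction energy of -36.3 kcal/mol or under has its saddle points at a median of 34%, the other half at 37%: in this class the bonds have come less far at the saddle points of the more downhill steps; this step is of the less downhill half. Over 87 classes computed alike the classes' saddle points lie at a median of 27% in the most downhill third of the classes, by their median reaction energies (-107.9 kcal/mol to -31.5 kcal/mol), of 39% in the middle third and of 51% in the third at the uphill end (-9.5 kcal/mol to +39.7 kcal/mol); this step's class, at -36.3 kcal/mol, stands in the first third; for related steps textbooks know this direction, the more downhill the earlier the saddle point, as the Hammond postulate. Eight of ten or more of the steps of this step's class keep within 3 points of its median; allow for as much on a next step of the class; less far the more downhill that next step is.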